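The ring of atoms in which the bonds change can be read from the drawn reaction `CCC[C:6]([CH:5]=[CH2:4])=[CH2:3].C/[CH:1]=[CH:2]\[N+](=O)[O-]>>CCC[C:6]1=[CH:5][CH2:4][C@H:2]([N+](=O)[O-])[C@H:1](C)[CH2:3]1`. Six atoms make up this ring: C3, C6, C5 and C4 of the diene chain, and C1 and C2 of the second molecule, where C1 bears the methyl group and C2 the nitro group. Two bonds form, C4-C2 and C3-C1. C4-C5, C6-C3 and C2-C1 each drop to a single bond, and C5-C6 rises to a double bond. The product is a six-membered ring that keeps its one double bond at C5-C6, with the propyl chain on C6. The step drawn here, read from left to right, is a Diels-Alder reaction. The transition state in the calculation is endo, with the nitro group as the reference group.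

This saddle point has one geometry, and its barrier can still be quoted as several numbers. How high is it in bare electronic energy? What does each further term do to that number? Where does the choice of standard state place it? And what energy separates the two ends of the path?

Unless something else is named, barriers are counted from the separated molecules and given in electronic energy, in the gas phase, at ωB97M-V/def2-TZVP//B3LYP-D3(BJ)/def2-SVP. The starting number for the step is a barrier of 17.4 kcal/mol in electronic energy above the separated molecules at ωB97M-V/def2-TZVP//B3LYP-D3(BJ)/def2-SVP in the gas phase. Zero-point energy is the vibrational energy that a molecule retains in its lowest vibrational state, even at absolute zero. With this term included, the step has a barrier of 19.2 kcal/mol in electronic energy with zero-point energy above the separated molecules at ωB97M-V/def2-TZVP//B3LYP-D3(BJ)/def2-SVP in the gas phase. Going from electronic energy to electronic energy with zero-point energy at B3LYP-D3(BJ)/def2-SVP in the gas phase raises the barrier, counted from the separated molecules, by 1.8 kcal/mol. Enthalpy is the next kind of energy, and for it the calculation reports a barrier of 18.4 kcal/mol in enthalpy above the separated molecules at ωB97M-V/def2-TZVP//B3LYP-D3(BJ)/def2-SVP in the gas phase.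

Free energy comes next, and the step then has a barrier of 32.9 kcal/mol in free energy (harmonic, 1 atm) above the separated molecules at ωB97M-V/def2-TZVP//B3LYP-D3(BJ)/def2-SVP in the gas phase. Going from electronic energy to free energy (harmonic, 1 atm) at B3LYP-D3(BJ)/def2-SVP in the gas phase raises the barrier, counted from the separated molecules, by 15.5 kcal/mol. The treatment of the low modes is a further choice within free energy. The alternative treatment brings a barrier of 33.4 kcal/mol in free energy (low modes after Grimme, 1 atm) above the separated molecules at ωB97M-V/def2-TZVP//B3LYP-D3(BJ)/def2-SVP in the gas phase. Going from electronic energy to free energy (low modes after Grimme, 1 atm) at B3LYP-D3(BJ)/def2-SVP in the gas phase raises the barrier, counted from the separated molecules, by 16.0 kcal/mol.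

The standard state is the last choice to vary. With the harmonic treatment, the change of standard state brings a barrier of 31.0 kcal/mol in free energy (harmonic, 1 M) above the separated molecules at ωB97M-V/def2-TZVP//B3LYP-D3(BJ)/def2-SVP in the gas phase. Going from electronic energy to free energy (harmonic, 1 M) at B3LYP-D3(BJ)/def2-SVP in the gas phase raises the barrier, counted from the separated molecules, by 13.6 kcal/mol. With the alternative treatment of the low modes, the same change brings a barrier of 31.5 kcal/mol in free energy (low modes after Grimme, 1 M) above the separated molecules at ωB97M-V/def2-TZVP//B3LYP-D3(BJ)/def2-SVP in the gas phase. Going from electronic energy to free energy (low modes after Grimme, 1 M) at B3LYP-D3(BJ)/def2-SVP in the gas phase raises the barrier, counted from the separated molecules, by 14.1 kcal/mol.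

Where does the step lead? The step has a reaction energy that comes to -44.2 kcal/mol in electronic energy between the minima at the two ends of the path at B3LYP-D3(BJ)/def2-SVP in the gas phase. The path has a reaction energy that comes to -46.6 kcal/mol in electronic energy between the minima at the two ends of the path at ωB97M-V/def2-TZVP//B3LYP-D3(BJ)/def2-SVP in the gas phase.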